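Two molecules start both paths. One is `C/[N+:3]([CH2-:6])=[CH:4]/C`, where N3 is bonded to the methylene end C6 and to C4, which carries a methyl group. The other is the alkyne `C[C:7]#[C:5]CO`, where a triple bond joins C7, with its methyl group, to C5, with its hydroxymethyl group. What differs between the paths is which carbon of the alkyne meets C4 and which meets C6.

Path 2 is drawn as `C/[N+:3]([CH2-:6])=[CH:4]/C.C[C:7]#[C:5]CO>>C[N:3]1[CH2:6][C:7](C)=[C:5](CO)[C@@H:4]1C`. There C4-C5 forms and C6-C7 forms, and the product is `CC1=C(CO)[C@H](C)N(C)C1`. Path 1 is drawn as `C/[N+:3]([CH2-:6])=[CH:4]/C.C[C:7]#[C:5]CO>>C[N:3]1[CH2:6][C:5](CO)=[C:7](C)[C@H:4]1C`. There C4-C7 forms and C6-C5 forms, and the product is `C[C:7]1=[C:5](CO)[CH2:6][N:3](C)[C@@H:4]1C`. Each product holds a ring of five atoms, closed through N3. The hydroxymethyl group stands on the ring carbon bonded to C4 in the product of path 2 and on the ring carbon bonded to C6 in the product of path 1. On both paths C4-N3 drops to a single bond, and the triple bond of the alkyne is drawn double in the product.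

A sceptic wants several things settled here. How high does each path stand above the starting molecules? Is any gap between the two large enough to name one path over the other? At each transition state, has one new bond come further than its partner? Do the two transition states differ anywhere at all?

Two conventions have to stand before any answer. What follows is electronic energy at ωB97M-V/def2-TZVP on geometries from B3LYP-D3(BJ)/def2-SVP in the gas phase, with each barrier counted from the separated molecules, wherever nothing else is named. The bond orders are of Wiberg's kind, in the IAO basis and the charges are IAO charges, at B3LYP-D3(BJ)/def2-SVP.

On either path the reacting atoms form a ring of five atoms at the transition state. What height does each of these structures have? The barrier in electronic energy above the separated molecules at ωB97M-V/def2-TZVP//B3LYP-D3(BJ)/def2-SVP in the gas phase on path 1, 2.0 kcal/mol, and that on path 2, 1.9 kcal/mol, are about the same. A gap between two such numbers needs its size stated before it can be weighed. The barrier in electronic energy above the separated molecules at ωB97M-V/def2-TZVP//B3LYP-D3(BJ)/def2-SVP in the gas phase of path 2 and that of path 1 lie 0.1 kcal/mol apart, which counts as about the same. Can a name then be put on one of the two? Path 2 and path 1 lie too close to name a winner.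

Where along the reaction do the two saddle points stand? The transition state is early in both paths. Next come the new bonds and the carbons C4 and C6, which both paths share: do they tell the paths apart? The two paths are about the same in the mean share of their change in bond order that the two forming bonds have made, the charge on C4 and the charge on C6, all at the transition state.

Each path's own bonds are the next thing to inspect. On path 2 the new bonds are C6-C7 and C4-C5. How do they stand against each other? At the transition state of path 2, C6-C7 and C4-C5 are about equally far along. As a single number, path 2 has a synchronicity of 0.95 at the transition state of path 2. On path 1 the same question goes to C4-C7 and C6-C5. C4-C7 and C6-C5 are about equally far along at the transition state of path 1. Path 1 comes to a synchronicity of 1.00 at the transition state of path 1.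

The alkyne carbons remain to be read, and here each path has its own values. Path 2 shows C5 with a charge of -0.13 e at the transition state of path 2 and C7 with a charge of -0.08 e. Path 1 shows C5 with a charge of -0.13 e at the transition state of path 1 and C7 with a charge of -0.09 e.

Does the fork leave a mark at the far end, between the two drawn products? The reaction energy in electronic energy between the separate, relaxed molecules of the two sides at ωB97M-V/def2-TZVP//B3LYP-D3(BJ)/def2-SVP in the gas phase on path 1, -85.1 kcal/mol, and that on path 2, -85.1 kcal/mol, are about the same. And what do the barriers come to at the level that supplied the geometries? The barrier in electronic energy above the separated molecules at B3LYP-D3(BJ)/def2-SVP in the gas phase on path 1, -0.7 kcal/mol, and that on path 2, -0.7 kcal/mol, are about the same.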